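`C[C:7]1=[C:3](C)[C@@H:5](F)[C:1]1=O`

A: The four-membered ring carries a fluorine and a hydrogen on C5, a methyl group on C3 and another on C7, and the carbonyl oxygen on C1. The step as drawn: `C[C:7]1=[C:3](C)[C@@H:5](F)[C:1]1=O>>C[C:7](/[C:3](C)=[CH:5]/F)=[C:1]=O`.

B: Which bonds change between the two sides?

A: C1-C5 breaks. C1-C7 rises to a double bond, C3-C5 rises to a double bond, and C7-C3 drops to a single bond.

A: As drawn, from left to right, this step is an electrocyclic ring opening of a cyclobutenone to a vinylketene.

B: Where do the geometries come from?

A: The saddle point and the minima on both sides were optimised at B3LYP-D3(BJ)/def2-SVP in the gas phase. Every other level is a single point on those geometries.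

B: Then two questions are open. How high is the barrier at the geometry's own level, and how far does the number differ at the others?

A: First the convention: barriers are counted from the reactant at its lowest located minimum; unless something else is named they are given in electronic energy, in the gas phase, at B3LYP-D3(BJ)/def2-SVP. For this ring opening the calculation gives a barrier of 25.0 kcal/mol in electronic energy above the reactant at its lowest located minimum at B3LYP-D3(BJ)/def2-SVP in the gas phase.

B: And the other levels, one functional after another?

A: Leaving out the dispersion term, the same geometries yield a barrier of 25.6 kcal/mol in electronic energy above the reactant at its lowest located minimum at B3LYP/def2-SVP//B3LYP-D3(BJ)/def2-SVP in the gas phase. Keeping the term and changing the basis set brings a barrier of 24.7 kcal/mol in electronic energy above the reactant at its lowest located minimum at B3LYP-D3(BJ)/def2-TZVP//B3LYP-D3(BJ)/def2-SVP in the gas phase.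

B: What about the next functional?

A: Its first basis set yields a barrier of 28.8 kcal/mol in electronic energy above the reactant at its lowest located minimum at M06-2X/6-31G(d)//B3LYP-D3(BJ)/def2-SVP in the gas phase. Its second brings a barrier of 28.4 kcal/mol in electronic energy above the reactant at its lowest located minimum at M06-2X/6-311+G(d,p)//B3LYP-D3(BJ)/def2-SVP in the gas phase. On the same geometries, the last level carries a barrier of 29.4 kcal/mol in electronic energy above the reactant at its lowest located minimum at ωB97X-D/def2-TZVP//B3LYP-D3(BJ)/def2-SVP in the gas phase.

B: How do the two sides of the step compare, the open chain against the ring?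

A: For the geometry's own level there is a reaction energy of 4.1 kcal/mol in electronic energy between the separate, relaxed molecules of the two sides at B3LYP-D3(BJ)/def2-SVP in the gas phase. Leaving out the dispersion term yields a reaction energy of 4.9 kcal/mol in electronic energy between the separate, relaxed molecules of the two sides at B3LYP/def2-SVP//B3LYP-D3(BJ)/def2-SVP in the gas phase, and keeping it with the other basis set yields a reaction energy of 3.5 kcal/mol in electronic energy between the separate, relaxed molecules of the two sides at B3LYP-D3(BJ)/def2-TZVP//B3LYP-D3(BJ)/def2-SVP in the gas phase. The next functional brings a reaction energy of 5.5 kcal/mol in electronic energy between the separate, relaxed molecules of the two sides at M06-2X/6-31G(d)//B3LYP-D3(BJ)/def2-SVP in the gas phase on its first basis set and a reaction energy of 4.8 kcal/mol in electronic energy between the separate, relaxed molecules of the two sides at M06-2X/6-311+G(d,p)//B3LYP-D3(BJ)/def2-SVP in the gas phase on its second. On the same geometries, the last level carries a reaction energy of 7.5 kcal/mol in electronic energy between the separate, relaxed molecules of the two sides at ωB97X-D/def2-TZVP//B3LYP-D3(BJ)/def2-SVP in the gas phase.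

B: Back to the saddle point. How far does each level stand from the geometry's own barrier, beginning with the dispersion term?

A: At B3LYP-D3(BJ)/def2-SVP, in electronic energy, the D3(BJ) dispersion term moves the barrier, counted from the reactant at its lowest located minimum, by 0.6 kcal/mol, which counts as about the same.

B: And the change of basis set?

A: In electronic energy in the gas phase, the change from B3LYP-D3(BJ)/def2-SVP to B3LYP-D3(BJ)/def2-TZVP//B3LYP-D3(BJ)/def2-SVP moves the barrier, counted from the reactant at its lowest located minimum, by 0.3 kcal/mol, which counts as about the same.

B: The next functional?

A: In electronic energy in the gas phase, the change from B3LYP-D3(BJ)/def2-SVP to M06-2X/6-31G(d)//B3LYP-D3(BJ)/def2-SVP raises the barrier, counted from the reactant at its lowest located minimum, by 3.8 kcal/mol. With its second basis set, in electronic energy in the gas phase, the change from B3LYP-D3(BJ)/def2-SVP to M06-2X/6-311+G(d,p)//B3LYP-D3(BJ)/def2-SVP raises the barrier, counted from the reactant at its lowest located minimum, by 3.4 kcal/mol.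

B: And the last level?

A: In electronic energy in the gas phase, the change from B3LYP-D3(BJ)/def2-SVP to ωB97X-D/def2-TZVP//B3LYP-D3(BJ)/def2-SVP raises the barrier, counted from the reactant at its lowest located minimum, by 4.4 kcal/mol.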